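The forecaster thought first of the charges on the substrate: a plus and a minus on atoms bonded to the same carbon should be very costly. The step as drawn is `c1ccc2c(c1)C([C@@]1(C[C@:1](OCC(F)(F)F)([NH+:8]3CCCC3)[O-:11])Cc3c(cccc3)C1=O)=CC2.[c:3]1(cccc[nH:6]1)=[O:2]>>O(CC(F)(F)F)[C@@:1]([N:8]1CCCC1)([OH:11])C[C@]1(C2c3ccccc3CC=2)Cc2ccccc2C1=O.c1ccc[c:3]([OH:2])[n:6]1`. The step is a proton relay through 2-pyridone which converts a zwitterionic tetrahedral adduct into the neutral one.

In the substrate C1 carries the trifluoroethoxy group, O11 with its negative charge, and N8 with its positive charge and H8. In the pyridone H6 sits on the ring nitrogen N6, and O2 sits on C3. In the products O11 bears the former H6, N8 is neutral, O2 bears the former H8 and N6 has no hydrogen. Two bonds form, O11-H6 and H8-O2, and two break, N8-H8 and N6-H6.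

The forecaster assumed that the substrate and the pyridone should be held together only by their two contacts. From the structures one would expect O11 to be much the strongest base present. The trifluoroethoxy group and the cationic nitrogen on C1 should weaken that oxygen somewhat. The forecaster reasoned that moving H6 alone would leave a pyridonate next to an ammonium, little better than the substrate. It concluded that the two proton motions must be coupled. The forecaster judged the height of the barrier from one thing: little movement of the heavy atoms should be needed beyond tightening the ring of contacts. At the saddle point H6 should lie roughly central between N6 and O11 and lean slightly toward O11. The forecaster reasoned that the alkoxide should drive this motion. H8 should have begun to leave N8 at the saddle point. The forecaster expected that bond to be stretched clearly past a normal ammonium bond, as O2 took up electron density from the developing pyridonate.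

The energies and coordinates come from OrbMol v2, a neural network potential. Barriers count from the starting minimum, as gas-phase electronic energy, except where stated; in that minimum the molecules lie together as one complex.

How high is the climb? The calculation arrives at a barrier that comes to 3.9 kcal/mol. The blind forecast of 3.0 kcal/mol for the barrier turned out 0.9 kcal/mol too low. For the energy of the step itself, the figure is a reaction energy of -1.6 kcal/mol from the first minimum to the last, where the products remain together as one complex. The path began from a single starting conformer.

Now the bonds to hydrogen. Wiberg bond orders were computed with GFN2-xTB. The ring nitrogen of the pyridone shows N6-H6 at 1.05 Å at the reactant end and N6-H6 measuring 1.36 Å in the transition state. Beside that stands N6-H6 with a bond order of 0.35. The new bond on O2 carries H8-O2 of length 1.46 Å at the transition state and H8-O2 with a bond order of 0.21. Around C1 the heavy atoms carry O11-C1 with a bond order of 1.13 and C1-N8 with a bond order of 0.82, and the carbonyl of the pyridone has O2-C3 with a bond order of 1.37.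

The new bond on O11 carries O11-H6 with a bond order of 0.52. Two lengths frame it: O11-H6 measuring 0.99 Å at the product end and O11-H6 measuring 1.14 Å in the transition structure. The forecast of 1.20 Å for O11-H6 was 0.06 Å too long.

On the positively charged nitrogen, the computation finds N8-H8 with a bond order of 0.68. The lengths of this bond are N8-H8 measuring 1.04 Å at the reactant end and N8-H8 measuring 1.10 Å in the transition structure. The forecast of 1.20 Å for N8-H8 turned out 0.10 Å too long. The potential was trained to match ωB97M-V with def2-TZVPD. To match DFT on like steps, the energy of the saddle point was lowered by three tenths of a kcal/mol.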